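I start with what is drawn. The reactant is `Fc1cc(F)cc(/[CH:4]=[CH:8]/[O:5][CH2:3][CH:2]=[CH2:9])c1`. C4 carries a difluorophenyl ring, with both fluorines meta to the point of attachment. C4 is double-bonded to C8, C8 is bonded to O5, and O5 carries an allyl group made of C3, C2 and C9. The product is `Fc1cc(F)cc([C@@H:4]([CH2:9][CH:2]=[CH2:3])[CH:8]=[O:5])c1`. So C4-C9 forms and O5-C3 breaks. C8-O5 rises to a double bond. C3-C2 rises to a double bond. C4-C8 drops to a single bond. C2-C9 drops to a single bond. The reacting atoms form a ring of six atoms at the saddle point, in a chair shape.

How high, and how far down? The forecaster reasoned that the new carbonyl group should be the main driving force. It reasoned that the aryl group is conjugated with the enol ether double bond at the start and that this conjugation would be gone in the product. That loss was expected to temper the energy released and to push the barrier up. The forecaster thought the aryl group could also delocalise what builds at C4 on the way, which should partly compensate. The fluorines were expected to change very little.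

Now I need a convention: barriers are counted from the reactant at its lowest located minimum; unless something else is named they are given in electronic energy, in the gas phase, at ωB97M-V/def2-TZVP//B3LYP-D3(BJ)/def2-SVP. For the climb itself I get a 31.9 kcal/mol barrier in electronic energy above the reactant at its lowest located minimum at ωB97M-V/def2-TZVP//B3LYP-D3(BJ)/def2-SVP in the gas phase. The blind forecast of 27.0 kcal/mol for the barrier in electronic energy above the reactant at its lowest located minimum at ωB97M-V/def2-TZVP//B3LYP-D3(BJ)/def2-SVP in the gas phase came out 4.9 kcal/mol too low. On the energy of the whole step, the blind forecast of -15.0 kcal/mol for the reaction energy in electronic energy between the separate, relaxed molecules of the two sides at ωB97M-V/def2-TZVP//B3LYP-D3(BJ)/def2-SVP in the gas phase came out 0.2 kcal/mol too high, which counts as a hit.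

I go through the kinds of energy next. Zero-point energy comes in, giving a 30.4 kcal/mol barrier in electronic energy with zero-point energy above the reactant at its lowest located minimum at ωB97M-V/def2-TZVP//B3LYP-D3(BJ)/def2-SVP in the gas phase. The enthalpy version is a 30.0 kcal/mol barrier in enthalpy above the reactant at its lowest located minimum at ωB97M-V/def2-TZVP//B3LYP-D3(BJ)/def2-SVP in the gas phase. The harmonic free energy version is a 31.7 kcal/mol barrier in free energy (harmonic, 1 atm) above the reactant at its lowest located minimum at ωB97M-V/def2-TZVP//B3LYP-D3(BJ)/def2-SVP in the gas phase. Then the soft vibrations. After Grimme, the entropy of each vibration lies between that of a harmonic oscillator and that of a free rotor, closer to the rotor the softer the vibration, while zero-point energy and enthalpy stay harmonic. With that treatment I have a 31.2 kcal/mol barrier in free energy (low modes after Grimme, 1 atm) above the reactant at its lowest located minimum at ωB97M-V/def2-TZVP//B3LYP-D3(BJ)/def2-SVP in the gas phase. At the other standard state it is a 31.2 kcal/mol barrier in free energy (low modes after Grimme, 1 M) above the reactant at its lowest located minimum at ωB97M-V/def2-TZVP//B3LYP-D3(BJ)/def2-SVP in the gas phase.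

Same geometries, other levels: the barrier in electronic energy above the reactant at its lowest located minimum in the gas phase, always with the saddle point and the minima on both sides as optimised at B3LYP-D3(BJ)/def2-SVP, comes to 27.1 kcal/mol at B3LYP-D3(BJ)/def2-SVP, 31.9 kcal/mol at M06-2X/6-311+G(d,p), 32.8 kcal/mol at M06-2X/6-31G(d), 28.3 kcal/mol at PBE0-D3(BJ)/def2-TZVP and 31.9 kcal/mol at ωB97M-V/def2-TZVP. Against the geometry's own level, going from B3LYP-D3(BJ)/def2-SVP to PBE0-D3(BJ)/def2-TZVP//B3LYP-D3(BJ)/def2-SVP, in electronic energy in the gas phase, raises the barrier, counted from the reactant at its lowest located minimum, by 1.2 kcal/mol. Likewise, going from B3LYP-D3(BJ)/def2-SVP to M06-2X/6-311+G(d,p)//B3LYP-D3(BJ)/def2-SVP, in electronic energy in the gas phase, raises the barrier, counted from the reactant at its lowest located minimum, by 4.8 kcal/mol. With the other basis, going from B3LYP-D3(BJ)/def2-SVP to M06-2X/6-31G(d)//B3LYP-D3(BJ)/def2-SVP, in electronic energy in the gas phase, raises the barrier, counted from the reactant at its lowest located minimum, by 5.7 kcal/mol.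

Solvent comes at the end. For acetonitrile, going from the gas phase to the SMD (solvation model based on density) continuum model of acetonitrile at B3LYP-D3(BJ)/def2-SVP, in electronic energy, moves the barrier, counted from the reactant at its lowest located minimum, by 0.6 kcal/mol, which counts as about the same. For toluene, going from the gas phase to the SMD (solvation model based on density) continuum model of toluene at B3LYP-D3(BJ)/def2-SVP, in electronic energy, moves the barrier, counted from the reactant at its lowest located minimum, by 0.4 kcal/mol, which counts as about the same.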